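In the carbodiimide `CN=[C:3]=[N:4]C`, C3 stands between two nitrogens, N4 and an unlabelled one, and each nitrogen carries a methyl group. In the acid `COC(OC)[C:6](=[O:2])[OH:7]`, the carboxyl carbon C6 holds the carbonyl oxygen O2 and the hydroxyl oxygen O7, with H7 on O7. The fourth bond of C6 goes to a carbon that bears two methoxy groups and one hydrogen. The right-hand side is a single molecule, `C/N=[C:3](/[NH:4]C)[O:2][C:6](C(OC)OC)=[O:7]`. The step drawn here, read from left to right, is an addition of a carboxylic acid to a carbodiimide over a ring of six, giving the O-acylisourea.

In that product C3 has three neighbours: O2, N4 and the unlabelled nitrogen, the last through a double bond. N4 carries its methyl group and the former H7. O2 now links C3 to C6, and O7 is the carbonyl oxygen on C6. Two bonds are new on the product side, N4-H7 and C3-O2. One bond is gone, O7-H7, so H7 passes from O7 to N4. N4-C3 drops to a single bond. In the carboxyl group the two oxygens trade roles as drawn: C6-O7 rises to a double bond, and O2-C6 drops to a single bond.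

All energies are electronic energies in the gas phase; the geometries come from B3LYP-D3(BJ)/def2-SVP and stay the same at both levels; reaction energies are differences between the separate, relaxed molecules of the two sides. At B3LYP-D3(BJ)/def2-SVP this step's reaction energy is -21.2 kcal/mol; at B3LYP-D3(BJ)/def2-TZVP it is -15.1 kcal/mol; the shift is +6.1 kcal/mol. In this class, with 49 steps counted, shifts run from +6.1 kcal/mol to +7.3 kcal/mol in eight cases of ten, with a median of +6.5 kcal/mol; this step is among those counted and lies at the lower end of that span. Given a further step of the class, the class's rule gives its reaction energy at B3LYP-D3(BJ)/def2-TZVP as the one at B3LYP-D3(BJ)/def2-SVP plus 6.5 kcal/mol, give or take 0.8 kcal/mol (how far the span above reaches from its median); the margin is on the shift between the two levels alone, not on how accurate either level is. On this step: -21.2 kcal/mol plus 6.5 kcal/mol gives -14.7 kcal/mol, against -15.1 kcal/mol at B3LYP-D3(BJ)/def2-TZVP, 0.4 kcal/mol away, inside the margin.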